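In `C1O[C-:4]1[NH+:7]=[CH2:3]`, C4 is a member of a three-membered ring that also holds one oxygen and one methylene carbon. C4 carries a formal negative charge and bears the nitrogen N7 as its substituent. N7 carries a formal positive charge and one hydrogen, and it is joined by a double bond to C3, a methylene end with no other substituent. The partner is ethane, `C[CH3:8]`, in which C8 bears a methyl group and the hydrogen H8. In the product `C[CH2:8][CH2:3][NH:7][CH:4]1CO1`, C8 is bound to C3, so a propyl group stands on N7, and the former H8 stands on C4. The three-membered ring stays closed, and C4 is the one ring atom with a bond that forms. Two bonds form, C4-H8 and C3-C8, and C8-H8 breaks. C3-N7 drops to a single bond. A hydrogen thus passes from C8 to C4 in the same step that joins the two carbon skeletons.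

The saddle point of this step and the minima on both sides were optimised at B3LYP-D3(BJ)/def2-SVP, and each other level named here is a single point on those geometries. How high is the barrier at the level of the geometry? What number does each other level give, and by how much does it differ?

Energies are given in electronic energy at B3LYP-D3(BJ)/def2-SVP in the gas phase, unless something else is named, and a barrier is counted from the separated molecules. The step has a barrier in electronic energy above the separated molecules at B3LYP-D3(BJ)/def2-SVP in the gas phase that comes to 23.4 kcal/mol. A first single point on the same structures yields a barrier in electronic energy above the separated molecules at B3LYP/def2-SVP//B3LYP-D3(BJ)/def2-SVP in the gas phase that comes to 27.9 kcal/mol. A second, with another functional and another basis set, yields a barrier in electronic energy above the separated molecules at M06-2X/def2-TZVP//B3LYP-D3(BJ)/def2-SVP in the gas phase that comes to 27.5 kcal/mol. The third returns a barrier in electronic energy above the separated molecules at ωB97M-V/def2-TZVP//B3LYP-D3(BJ)/def2-SVP in the gas phase that comes to 26.7 kcal/mol.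

The shifts against the level at which the geometries were optimised come in the same order. For the first single point, going from B3LYP-D3(BJ)/def2-SVP to B3LYP/def2-SVP//B3LYP-D3(BJ)/def2-SVP, in electronic energy in the gas phase, raises the barrier, counted from the separated molecules, by 4.5 kcal/mol. For the second, going from B3LYP-D3(BJ)/def2-SVP to M06-2X/def2-TZVP//B3LYP-D3(BJ)/def2-SVP, in electronic energy in the gas phase, raises the barrier, counted from the separated molecules, by 4.1 kcal/mol. For the third, going from B3LYP-D3(BJ)/def2-SVP to ωB97M-V/def2-TZVP//B3LYP-D3(BJ)/def2-SVP, in electronic energy in the gas phase, raises the barrier, counted from the separated molecules, by 3.3 kcal/mol.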